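How high is the barrier of the step `C[C:6]1=[CH:2]C[CH:4]=[CH:9]1.c1coc([CH:7]=[O:5])n1>>C[C:6]1=[CH:9][C@@H:4]2C[C@H:2]1[O:5][C@H:7]2c1ncco1`, and what does its transition state look like?

The forecaster could see the structures and the bonds that change, and it could see no number of the calculation. As drawn, from left to right, this step is a hetero-Diels-Alder reaction of a diene with a heterodienophile. Partner A is `C[C:6]1=[CH:2]C[CH:4]=[CH:9]1`, which bears C2, C4, C6 and C9, and partner B is `[O:5]=[CH:7]c1ncco1`, which bears O5 and C7. In partner A, C2 and C4 are the two ends of the diene, C6 carries the methyl group, and a methylene carbon links C2 to C4 in the ring of five atoms. C7 and O5 form the carbonyl group of partner B, and C7 carries a ring of five atoms holding oxygen and nitrogen. Two bonds must form, C4-C7 and C2-O5. C7-O5 drops to a single bond, as do C4-C9 and C6-C2, and C9-C6 rises to a double bond.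

The forecaster reasoned that C7 would be the electrophilic end of the carbonyl group and that O5 would be the nucleophilic one. It reasoned that the ring on C7 would sharpen this polarization. The forecaster thought that the methyl group on C6 would push electron density toward C2. The forecaster argued that the bond to the electrophilic C7 should be well advanced at the transition state, and that the bond from O5 should lag. It expected C4-C7 to be clearly shorter than C2-O5 at that point. The forecaster judged that a carbonyl group would be a poor partner for a diene. It reasoned that the ring on C7 would only partly compensate, and it inferred one figure for the barrier from that. The forecaster concluded that the transition state would be central.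

The account of the calculation opens with its convention: the level is ωB97M-V/def2-TZVP//B3LYP-D3(BJ)/def2-SVP in the gas phase, the energies are given in electronic energy and a barrier is counted from the separated molecules, unless something else is named. The path computed for this step runs through the exo saddle point, though the endo one is lower in energy. The frontier orbitals of the partners come next: the gap from the HOMO of partner A to the LUMO of partner B at B3LYP-D3(BJ)/def2-SVP, 3.5 eV, is smaller than the gap from the HOMO of partner B to the LUMO of partner A at B3LYP-D3(BJ)/def2-SVP, 7.1 eV. The saddle point has a single imaginary frequency of 523i cm-1, and the path has a single stage. Distortion is the price of reaching that point, and the electronic distortion energy of partner B at B3LYP-D3(BJ)/def2-SVP in the gas phase, 15.9 kcal/mol, is smaller than that of partner A, 25.0 kcal/mol. Set against the attraction between the partners, the 25.0 kcal/mol of electronic energy to distort partner A, the 15.9 kcal/mol of electronic energy to distort partner B and the electronic interaction energy of -25.9 kcal/mol between them add up to the barrier of 15.0 kcal/mol in electronic energy above the separated molecules at B3LYP-D3(BJ)/def2-SVP in the gas phase. The barrier itself comes out as an 18.3 kcal/mol barrier at ωB97M-V/def2-TZVP//B3LYP-D3(BJ)/def2-SVP in the gas phase, in electronic energy, above the separated molecules. The blind forecast of 24.0 kcal/mol for the barrier in electronic energy above the separated molecules at ωB97M-V/def2-TZVP//B3LYP-D3(BJ)/def2-SVP in the gas phase was 5.7 kcal/mol too high. The step as a whole carries a -13.9 kcal/mol reaction energy at ωB97M-V/def2-TZVP//B3LYP-D3(BJ)/def2-SVP in the gas phase, in electronic energy, between the separate, relaxed molecules of the two sides.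

Now the geometry of the saddle point. The optimised structure has C4-C7 at 2.04 Å at the transition state. The forecast of 2.02 Å for C4-C7 was 0.02 Å too short, which counts as a hit. For the carbon-oxygen bond, the same structure shows C2-O5 at 1.98 Å. The forecast of 2.30 Å for C2-O5 was 0.32 Å too long.

The remaining question is the position of the transition state on the path. For the electronic description, the bond orders are of Wiberg's kind, in the IAO basis and the charges are IAO charges, at B3LYP-D3(BJ)/def2-SVP. The forming bonds appear as C4-C7 with a bond order of 0.48 at the transition state and C2-O5 with a bond order of 0.40. Within the ring of partner A stand C9-C6 with a bond order of 1.47, C4-C9 with a bond order of 1.32 and C6-C2 with a bond order of 1.32. The carbonyl bond appears as C7-O5 with a bond order of 1.37. Between the partners, partner A has given up 0.31 e of charge at the transition state, and partner B has taken up 0.31 e of charge at the transition state. In terms of progress, C4-C7 has covered 50% of the way to its product bond order at the transition state, and C2-O5 has covered 44% of the way to its product bond order. On average the two forming bonds stand at 47% of their change in bond order. On the position of the saddle point, the blind forecast that the transition state would be central holds: the transition state is central.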